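At the reactant end of the path two separate molecules lie side by side: `O[C:4](O)=[O:6]`, a carbon atom C4 that bears two hydroxyl groups and a double bond to O6, and `C/[CH:1]=[CH:8]\N`, an alkene whose carbon C1 carries a methyl group and whose carbon C8 carries an amino group. The product `C[CH:1]1[O:6][C:4](O)(O)[CH:8]1N` is a ring of four atoms as drawn, made up of C1, O6, C4 and C8. Reading the two sides against each other gives the list of changes. Two bonds form: C8-C4 is a new bond between the amino-bearing carbon and the carbon of the acid, and C1-O6 is a new bond between the methyl-bearing carbon and the oxygen. The alkene bond C8-C1 drops to a single bond, and C4-O6 drops to a single bond as well. The two hydroxyl groups stay on C4, which ends with four single bonds. All four reacting atoms belong to one ring of four atoms at the transition state.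

Three questions are open. How high is the barrier? Where on the path does the transition state lie? How far has each of the two new bonds come when the top is reached?

Two conventions are needed for the walk along the path. On the energies: energies are given in electronic energy at B3LYP-D3(BJ)/def2-SVP in the gas phase, unless something else is named, and a barrier is counted from the complex of the two partners. On the bonds: by bond order is meant the Wiberg bond order in the IAO basis, by charge the IAO charge.

The walk begins near the reactant end of the stretch, where the things to look at are the two distances across the ring and the energy that goes with them. 6% into the stretch of the path in which the bonds change, the electronic energy at B3LYP-D3(BJ)/def2-SVP in the gas phase stands at 56.6 kcal/mol above the complex of the two partners; C8-C4 is 2.18 Å long (bond order 0.09), C1-O6 is 2.19 Å long (0.03).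

The next place to look is the top of the profile, again at the same two contacts and their bond orders. As for its position, the transition state comes at 37% of the stretch of the path in which the bonds change. 37% into the stretch of the path in which the bonds change, the electronic energy at B3LYP-D3(BJ)/def2-SVP in the gas phase stands at 77.3 kcal/mol above the complex of the two partners; C8-C4 is 1.93 Å long (bond order 0.44), C1-O6 is 2.02 Å long (0.27). Which of the two contacts has come further there? The computed bond orders give the answer: at the transition state, C8-C4 is further along than C1-O6. The position of the top can also be read from the bonds themselves: judged by how far the bond changes have come, the transition state is early.

Is there a resting place anywhere between the two ends? In the calculation, the path runs in one stage.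

What remains is the height of the top. The path's own profile yields a barrier in electronic energy above the complex of the two partners at B3LYP-D3(BJ)/def2-SVP in the gas phase that comes to 77.3 kcal/mol. A single-point energy on the same geometries gives a barrier in electronic energy above the complex of the two partners at ωB97M-V/def2-TZVP//B3LYP-D3(BJ)/def2-SVP in the gas phase that comes to 72.7 kcal/mol.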